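`C[C:2]1=[N+:7]([O-:8])CCC1.C/[CH:9]=[CH:4]\OC(F)(F)F`

The ring in which the bonds change has five atoms, C2, N7, O8, C4 and C9, and the step that closes it is drawn as `C[C:2]1=[N+:7]([O-:8])CCC1.C/[CH:9]=[CH:4]\OC(F)(F)F>>C[C@:2]12CCC[N:7]1[O:8][C@@H:4](OC(F)(F)F)[C@H:9]2C`. The step drawn here, read from left to right, is a 1,3-dipolar cycloaddition of a nitrone to an alkene. The nitrone `C[C:2]1=[N+:7]([O-:8])CCC1` is a five-membered ring in which C2 carries a methyl group and is doubly bonded to N7; N7 bears the formal positive charge, and O8, attached to it, bears the formal negative charge. In the alkene `C/[CH:9]=[CH:4]\OC(F)(F)F`, C9 carries a methyl group and C4 a trifluoromethoxy group. Two bonds form, C2-C9 and O8-C4. C2-N7 drops to a single bond, and C9-C4 drops to a single bond. The new ring shares the bond between C2 and N7 with the old one, and the product is bicyclic. The transition state is the endo one, with the methyl group of the alkene as the reference group.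

How high does this saddle point stand? That question opens into others: from which zero is the count made, which level of theory supplies the energy on the same structures, and what happens when a medium surrounds them? Unless the sentence names something else, read every energy as electronic energy at ωB97M-V/def2-TZVP on geometries from B3LYP-D3(BJ)/def2-SVP in the gas phase and every barrier as measured from the separated molecules. On that count the saddle point carries a 16.0 kcal/mol barrier above the separated molecules, in electronic energy at ωB97M-V/def2-TZVP//B3LYP-D3(BJ)/def2-SVP in the gas phase.

The two molecules also form a complex at the reactant end of the path, and that minimum is a starting point of its own. Taken from that minimum, the same saddle point shows a 22.6 kcal/mol barrier above the complex of the two partners, in electronic energy at ωB97M-V/def2-TZVP//B3LYP-D3(BJ)/def2-SVP in the gas phase. How far apart do the two zeros lie at the level that supplied the geometries? Counted from the complex of the two partners the barrier in electronic energy at B3LYP-D3(BJ)/def2-SVP in the gas phase is 9.5 kcal/mol higher than counted from the separated molecules. One caution: in a basis of this size each partner borrows the other's basis functions once the two are close, which lowers the complex and the transition state by a few kcal/mol against the separated molecules (basis-set superposition).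

The next thing to vary is the level of theory, with the structures held fixed. Level after level on the same structures (the saddle point and the minima on both sides, from B3LYP-D3(BJ)/def2-SVP), the barrier in electronic energy above the separated molecules in the gas phase reads 10.4 kcal/mol at B3LYP-D3(BJ)/def2-SVP, 14.2 kcal/mol at M06-2X/6-311+G(d,p), 12.3 kcal/mol at ωB97X-D/def2-SVP and 16.0 kcal/mol at ωB97M-V/def2-TZVP. Two of these values can be set directly against the one from the geometry optimisation. With B3LYP-D3(BJ)/def2-SVP as the reference, M06-2X/6-311+G(d,p)//B3LYP-D3(BJ)/def2-SVP gives a barrier, counted from the separated molecules, that is 3.8 kcal/mol higher, in electronic energy in the gas phase. With B3LYP-D3(BJ)/def2-SVP as the reference, ωB97X-D/def2-SVP//B3LYP-D3(BJ)/def2-SVP gives a barrier, counted from the separated molecules, that is 1.9 kcal/mol higher, in electronic energy in the gas phase.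

The medium comes last, and each of two solvents enters through two continuum models. The barrier, counted from the separated molecules, rises by 2.0 kcal/mol on the way from the gas phase into a conductor-like polarizable continuum model of toluene, at B3LYP-D3(BJ)/def2-SVP, in electronic energy. The barrier, counted from the separated molecules, rises by 2.5 kcal/mol on the way from the gas phase into the SMD (solvation model based on density) continuum model of toluene, at B3LYP-D3(BJ)/def2-SVP, in electronic energy. The second solvent receives the same treatment. The barrier, counted from the separated molecules, rises by 3.8 kcal/mol on the way from the gas phase into a conductor-like polarizable continuum model of acetonitrile, at B3LYP-D3(BJ)/def2-SVP, in electronic energy. The barrier, counted from the separated molecules, rises by 3.3 kcal/mol on the way from the gas phase into the SMD (solvation model based on density) continuum model of acetonitrile, at B3LYP-D3(BJ)/def2-SVP, in electronic energy.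

Where does the step lead? The step has a -21.2 kcal/mol reaction energy between the minima at the two ends of the path, in electronic energy at B3LYP-D3(BJ)/def2-SVP in the gas phase. The same path shows a -28.7 kcal/mol reaction energy between the minima at the two ends of the path, in electronic energy at ωB97M-V/def2-TZVP//B3LYP-D3(BJ)/def2-SVP in the gas phase.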